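Let us put the two structures on the board, `C[C:8](C)([CH:4]=O)N[C:9]([NH2:3])=O` on the left, `C[C:8]1(C)N[C:9]1=O` and `[NH2:3][CH:4]=O` on the right, and begin where the forecaster began. The forecaster thought of a swap of two single bonds among four atoms. We can read the swap off the drawing. C8, the carbon with the two methyl groups, carries the formyl carbon C4, and the C8-C4 bond breaks. The urea carbonyl carbon C9 carries the terminal amino nitrogen N3, and the C9-N3 bond breaks. In exchange C8-C9 forms, which closes a ring of three atoms in one fragment, and N3-C4 forms, which gives the other fragment.

The forecaster reasoned that the four atoms would have to sit in a roughly square array, and it reasoned that the bonds being made and those being given up should overlap poorly there. It thought that no pi system would relay the electrons from one side to the other. The forecaster argued that the small ring in the product would be costly, and it argued that the open urea would give up its amide conjugation on the way. The forecaster judged the second fragment to be stable, but it judged that this would not make up for the rest. From all this it expected a very high barrier. The forecaster inferred that a climb to such products should place the saddle point on the product side, with the transition state late. For C8-C4 it expected a stretch toward full separation, and for C9-N3 it expected a substantial stretch as well.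

Now we go round the ring of four reacting atoms in the optimised structures. We take the carbon-carbon bond that is given up as our starting question. The reactant minimum has a C8-C4 distance of 1.54 Å at the reactant end of the path, and the saddle point has a C8-C4 distance of 2.47 Å at the transition state. On that length, the forecast of 2.15 Å for C8-C4 came out 0.32 Å too short. Next we look at the urea side, where the calculation finds a C9-N3 distance of 1.37 Å at the reactant end of the path and then a C9-N3 distance of 1.55 Å at the transition state. The forecast of 1.95 Å for C9-N3 came out 0.40 Å too long. The two new contacts complete the ring, with a C8-C9 distance of 1.81 Å and an N3-C4 distance of 1.53 Å.

What does the motion over the top look like? The saddle point carries a single imaginary frequency of 310i cm-1. Within that mode, of the stretching of the four forming and breaking bonds in the imaginary mode, C8-C9 makes up 58%, and of the stretching of the four forming and breaking bonds in the imaginary mode, C8-C4 makes up 34%.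

How high is it? A word on conventions: energies are given in electronic energy at B3LYP-D3(BJ)/def2-SVP in the gas phase, unless something else is named, and a barrier is counted from the minimum at the reactant end of the path. With larger basis sets on the same geometries we get an 81.0 kcal/mol barrier in electronic energy above the minimum at the reactant end of the path at M06-2X/def2-TZVP//B3LYP-D3(BJ)/def2-SVP in the gas phase and an 82.2 kcal/mol barrier in electronic energy above the minimum at the reactant end of the path at ωB97M-V/def2-TZVP//B3LYP-D3(BJ)/def2-SVP in the gas phase. The end points are separated by a 33.2 kcal/mol reaction energy in electronic energy between the minima at the two ends of the path at B3LYP-D3(BJ)/def2-SVP in the gas phase. At the level of the geometries themselves the computed climb is an 81.9 kcal/mol barrier in electronic energy above the minimum at the reactant end of the path at B3LYP-D3(BJ)/def2-SVP in the gas phase. For this height, the blind forecast of 68.0 kcal/mol for the barrier in electronic energy above the minimum at the reactant end of the path at B3LYP-D3(BJ)/def2-SVP in the gas phase came out 13.9 kcal/mol too low.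

That leaves the question of where on the path the saddle point sits, and for it we need bond orders; the bond orders are of Wiberg's kind, in the IAO basis and the charges are IAO charges. Bond by bond, C8-C4 stands at 80% of its change in bond order at the transition state, while C9-N3 stands at 36% of its change in bond order. Among the forming bonds, N3-C4 stands at 64% of its change in bond order, and C8-C9 stands at 49% of its change in bond order. Over the whole ring, on average the four forming and breaking bonds stand at 57% of their change in bond order. Regarding the position, the blind forecast that the transition state would be late does not hold: the transition state is central.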